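Here is the step as drawn: `[CH2:6]=[O+:7][O-:8].C[C:3]1=[CH:2]CCCC1=O>>C[C@@:3]12C(=O)CCC[C@@H:2]1[O:8][O:7][CH2:6]2`. As drawn, from left to right, this step is a 1,3-dipolar cycloaddition of a carbonyl oxide to an alkene.

On the alkene partner, `C[C:3]1=[CH:2]CCCC1=O`, the reacting atoms are C3 and C2, the two carbons of the double bond in a six-membered ring ketone. C3 carries a methyl group and stands directly next to the ketone carbon. C2 carries a single hydrogen. The other partner, `[CH2:6]=[O+:7][O-:8]`, is a three-atom chain: a methylene end C6, a middle oxygen O7 with the formal plus charge, and an end oxygen O8 with the formal minus charge.

The product, `C[C@:3]12[CH2:6][O:7][O:8][C@H:2]1CCCC2=O`, is one neutral molecule with two rings that share C3 and C2. The new ring has five members, C3, C2, O8, O7 and C6, and its two oxygens make it a cyclic peroxide. Two bonds form. C6-C3 forms between the methylene end and the methyl-bearing carbon. O8-C2 forms between the end oxygen and the carbon with the hydrogen. C6-O7 drops to a single bond, and C3-C2 drops to a single bond. C3 is now a quaternary carbon, and C2 now bears an oxygen beside its hydrogen. The formal charges on O7 and O8 are gone, and the drawing of the product fixes the stereocentres at C3 and C2.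

The two reaction energies told here are taken between the separate, relaxed molecules of the two sides, as the product side's energy less the reactant side's; the geometries, the harmonic frequencies and the energies all come from one level, B3LYP-D3(BJ)/def2-SVP in the gas phase; throughout this class two molecules become one; 298.15 K, every species an ideal gas at 1 atm. This step's reaction energy: -61.8 kcal/mol in electronic energy, -43.9 kcal/mol in free energy; the correction is +17.9 kcal/mol. By itself the entropy term is +14.2 kcal/mol: of two molecules' translation and rotation only one molecule's is left in the product; beside the entropy term stands +3.7 kcal/mol of zero-point energy and thermal enthalpy. Whatever the class, over 22,021 computed steps in which two molecules become one, the largest with 28 non-hydrogen atoms, the middle one of the corrections is +18.1 kcal/mol; four in five stay between +16.1 kcal/mol and +19.7 kcal/mol; for a step whose class is not counted, that gives: electronic reaction energy plus 18.1 kcal/mol, margin 2.0 kcal/mol. That margin comes from the classes counted, most of them cycloadditions, and does not hold for every class: many steps that join two molecules add only about 15 kcal/mol. Set apart as this class, 241 counted steps show a median correction of +17.9 kcal/mol, with +17.2 kcal/mol to +18.6 kcal/mol for four in five; the step told here stands inside that range. For a further step of the class: add 17.9 kcal/mol to its electronic reaction energy to obtain the one in free energy; margin 0.7 kcal/mol, that range's farthest reach from its median; the two margins come from how far the corrections scatter; the error of the level itself is in neither. On this step, by the count of molecules alone, -61.8 kcal/mol plus 18.1 kcal/mol gives -43.7 kcal/mol, 0.2 kcal/mol from the computed -43.9 kcal/mol: inside the count's margin of 2.0 kcal/mol. The class's rule on this step: -61.8 kcal/mol plus 17.9 kcal/mol gives -43.9 kcal/mol, which is the computed value to the tenth; of the two the class's rule lands nearer.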